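How high is the barrier of this step, and how many different numbers can that word stand for?

Let us begin with the drawing: `CC[C:7](=[CH2:3])[CH2:5][O:8][C:2](SC)=[S:6]>>CC[C:7]([CH2:3][S:6][C:2](SC)=[O:8])=[CH2:5]`. C7 carries an ethyl group and stands between the two methylene ends C3 and C5. C5 is tied to O8, and O8 to C2. C2 also bears the methylthio group and the doubly bonded S6. The step drawn here, read from left to right, is a concerted [3,3] rearrangement of an O-allylic thiono compound to the S-allylic thiolo compound. S6-C3 forms and O8-C5 breaks in the same step. C2-O8 rises to a double bond while S6-C2 drops to a single bond. C5-C7 rises to a double bond and C7-C3 drops to a single bond. The reacting atoms form a ring of six atoms, and the shape at the saddle point is the boat.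

What would one expect from these structures alone? The forecaster reasoned that a boat would eclipse the two partial bonds. It reasoned that the ethyl and methylthio groups would come into closer contact than in a staggered arrangement. The forecaster expected the long partial bond to sulfur to soften that cost, and it still expected the boat to lie above the chair. For the whole step, the forecaster argued that the new carbonyl would be much stronger than the old thiocarbonyl. It reasoned that this gain would outweigh the trade of a carbon-oxygen single bond for a weaker carbon-sulfur one. The forecaster reasoned that the alkene would contribute little. It expected a step that runs downhill.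

Now to the calculation. Energies are given in electronic energy at ωB97M-V/def2-TZVP//B3LYP-D3(BJ)/def2-SVP in the gas phase, unless something else is named, and a barrier is counted from the reactant at its lowest located minimum. The climb to the saddle point comes to a 32.1 kcal/mol barrier in electronic energy above the reactant at its lowest located minimum at ωB97M-V/def2-TZVP//B3LYP-D3(BJ)/def2-SVP in the gas phase. The blind forecast of 30.0 kcal/mol for the barrier in electronic energy above the reactant at its lowest located minimum at ωB97M-V/def2-TZVP//B3LYP-D3(BJ)/def2-SVP in the gas phase lies 2.1 kcal/mol under the calculated value.

From where is that barrier counted? The minimum at the reactant end of the path is a starting point of its own. From that point the calculation has a 32.1 kcal/mol barrier in electronic energy above the minimum at the reactant end of the path at ωB97M-V/def2-TZVP//B3LYP-D3(BJ)/def2-SVP in the gas phase.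

What happens when the level of theory changes? Keeping the structures of the saddle point and of the minima on both sides as B3LYP-D3(BJ)/def2-SVP gave them, the barrier in electronic energy above the reactant at its lowest located minimum in the gas phase is 26.5 kcal/mol at B3LYP-D3(BJ)/def2-SVP, 33.6 kcal/mol at M06-2X/def2-TZVP, 28.4 kcal/mol at PBE0-D3(BJ)/def2-TZVP, 33.1 kcal/mol at ωB97X-D/def2-SVP and 32.1 kcal/mol at ωB97M-V/def2-TZVP. Each of these can be set beside the level that supplied the geometries. For the first shift, set against B3LYP-D3(BJ)/def2-SVP, M06-2X/def2-TZVP//B3LYP-D3(BJ)/def2-SVP raises the barrier, counted from the reactant at its lowest located minimum, by 7.1 kcal/mol, both in electronic energy in the gas phase. The next comparison runs alike: set against B3LYP-D3(BJ)/def2-SVP, ωB97X-D/def2-SVP//B3LYP-D3(BJ)/def2-SVP raises the barrier, counted from the reactant at its lowest located minimum, by 6.6 kcal/mol, both in electronic energy in the gas phase. Last in this row, set against B3LYP-D3(BJ)/def2-SVP, PBE0-D3(BJ)/def2-TZVP//B3LYP-D3(BJ)/def2-SVP raises the barrier, counted from the reactant at its lowest located minimum, by 1.9 kcal/mol, both in electronic energy in the gas phase.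

The medium comes last. For one continuum model, going from the gas phase to a conductor-like polarizable continuum model of acetonitrile at B3LYP-D3(BJ)/def2-SVP, in electronic energy, lowers the barrier, counted from the reactant at its lowest located minimum, by 1.8 kcal/mol. With the second model, going from the gas phase to the SMD (solvation model based on density) continuum model of acetonitrile at B3LYP-D3(BJ)/def2-SVP, in electronic energy, lowers the barrier, counted from the reactant at its lowest located minimum, by 1.9 kcal/mol. Another solvent gives a third case: going from the gas phase to a conductor-like polarizable continuum model of toluene at B3LYP-D3(BJ)/def2-SVP, in electronic energy, moves the barrier, counted from the reactant at its lowest located minimum, by 1.0 kcal/mol, which counts as about the same.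

Where does the step lead? The path ends with a reaction energy of -12.2 kcal/mol in electronic energy between the minima at the two ends of the path at ωB97M-V/def2-TZVP//B3LYP-D3(BJ)/def2-SVP in the gas phase. A second value is a reaction energy of -10.8 kcal/mol in electronic energy between the minima at the two ends of the path at B3LYP-D3(BJ)/def2-SVP in the gas phase. A third is a reaction energy of -14.5 kcal/mol in electronic energy between the separate, relaxed molecules of the two sides at ωB97M-V/def2-TZVP//B3LYP-D3(BJ)/def2-SVP in the gas phase. The blind forecast of -15.0 kcal/mol for the reaction energy in electronic energy between the separate, relaxed molecules of the two sides at ωB97M-V/def2-TZVP//B3LYP-D3(BJ)/def2-SVP in the gas phase lies 0.5 kcal/mol under the calculated value and counts as a hit.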